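The bonds that have to be broken in `CC[n:6]1[n:5][c:3](C(C)(C)C)[o:4][c:7]1=O>>CC[N-:6][N+:5]#[C:3]C(C)(C)C.O=[C:7]=[O:4]` are C3-O4 and N6-C7, and both lie in the ring of the reactant. The step drawn here, read from left to right, is a loss of carbon dioxide from a 1,3,4-oxadiazol-2(3H)-one to a nitrile imine.

The reactant is a neutral five-membered ring of N6, N5, C3, O4 and C7. C7 is bonded to N6 and O4 and carries a carbonyl oxygen outside the ring. C3 is bonded to O4, is joined to N5 by a double bond, and bears a tert-butyl group. N6 bears an ethyl group and is bonded to N5. On the product side stand two separate molecules. One is the open-chain nitrile imine, which holds N6, N5 and C3: N6 has a formal negative charge, N5 a formal positive charge, and C3-N5 is drawn as a triple bond. The other is carbon dioxide, which holds C7, O4 and the carbonyl oxygen of the reactant. C7-O4 rises to a double bond. No new bond joins two atoms that were unbonded in the reactant. C3 has no oxygen on the product side, and N6 has no carbon partner apart from its ethyl group.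

The comparison is of electronic energies in the gas phase; the geometries come from B3LYP-D3(BJ)/def2-SVP and stay the same at both levels; by reaction energy is meant the difference between the separate, relaxed molecules of the two sides. From B3LYP-D3(BJ)/def2-SVP to ωB97M-V/def2-TZVP this step's reaction energy goes from 50.8 kcal/mol to 54.3 kcal/mol; the shift is +3.5 kcal/mol. For this class (111 counted steps), shifts run from +3.3 kcal/mol to +4.9 kcal/mol in eight cases of ten, with a median of +4.0 kcal/mol; this step, one of those counted, lies inside that span. With a further step of this class in hand, the class's rule gives that step's reaction energy at ωB97M-V/def2-TZVP as the one at B3LYP-D3(BJ)/def2-SVP plus 4.0 kcal/mol, usually to within 0.9 kcal/mol, as far as that span reaches from the median; it is the shift's spread that the margin measures: how near either level comes to the true value is another matter. Applied to this step, the rule turns 50.8 kcal/mol into 54.8 kcal/mol (plus 4.0 kcal/mol); the value computed at ωB97M-V/def2-TZVP is 54.3 kcal/mol; the two values lie 0.5 kcal/mol apart, inside the margin.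

How often such an estimate holds was counted on some computed cases of the class; for further cases it may hold less often.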